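In `[BH3-:5][NH3+:8].CCC[N:1]=[C:7](C)C>>[BH2:5][NH2:8].CCC[NH:1][CH:7](C)C` the bonds to be made are H8-N1 and H5-C7, and the bonds to be broken are H8-N8 and B5-H5. As drawn, from left to right, this step is a transfer of two hydrogens from an amine borane to an imine. The amine borane `[BH3-:5][NH3+:8]` joins B5, which carries three hydrogens including H5 and a formal negative charge, to N8, which carries three hydrogens including H8 and a formal positive charge. The imine `CCC[N:1]=[C:7](C)C` has a propyl chain on N1 and two methyl groups on C7, and these two atoms share a double bond. C7-N1 drops to a single bond. The products are `[BH2:5][NH2:8]`, with two hydrogens on each of B5 and N8 and neither formal charge, and `CCC[NH:1][CH:7](C)C`, in which N1 bears the former H8 and C7 bears the former H5. Counted from the separated molecules: electronic energies, gas phase, geometries from B3LYP-D3(BJ)/def2-SVP throughout. From B3LYP/def2-SVP to B3LYP-D3(BJ)/def2-SVP this step's barrier goes from 11.0 kcal/mol to 3.8 kcal/mol: by -7.2 kcal/mol. Eight of ten of the 73 steps of its class computed alike show a move between -8.2 kcal/mol and -6.1 kcal/mol, with a median of -7.4 kcal/mol: this step lies inside that span. Take the barrier at B3LYP/def2-SVP of a next step computed alike and add the median of its class; the barrier at B3LYP-D3(BJ)/def2-SVP should lie within 1.3 kcal/mol of that: it held in eight of ten or more of these steps. Taken as it is, this step's barrier at B3LYP/def2-SVP misses the one at B3LYP-D3(BJ)/def2-SVP by 7.2 kcal/mol; with the median added the sum reads 3.6 kcal/mol and misses by 0.2 kcal/mol: within the allowance. None of the 73 steps counted is this step. With the geometries unchanged, a better level, ωB97M-V/def2-TZVP, gives this step a barrier of 11.1 kcal/mol.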